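Bonds to break and bonds to double, read from the drawing `C1COC([C@H:7]2[O:3][O:4][O:5][CH2:1]2)O1>>[O+:5]([O-:4])=[CH2:1].C1COC([CH:7]=[O:3])O1`: C1-C7 breaks, O4-O3 breaks, C1-O5 rises to a double bond, and O3-C7 rises to a double bond. As drawn, from left to right, this step is a cycloreversion of a primary ozonide to a carbonyl oxide and a carbonyl compound.

Notes to self on the reactant, `C1COC([C@@H:7]2[CH2:1][O:5][O:4][O:3]2)O1`. It holds two five-membered rings joined by one carbon-carbon bond. The ozonide ring runs C7, O3, O4, O5, C1 and closes back on C7: three oxygens in a row, held between two carbons that are bonded to each other. The other ring is a dioxolane, with two methylene carbons, two oxygens and the carbon between those oxygens, which carries the link to C7. C1 is a plain methylene: two hydrogens, a bond to O5, a bond to C7, no substituent. C7 bears one hydrogen, O3, C1 and the dioxolane carbon; those are four different neighbours, and the drawing marks C7 as a stereocentre. O4 is the middle oxygen, bonded to O3 and to O5. The reactant as drawn has no formal charges.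

Every bonded pair in the products was already bonded in the reactant, and the two breaks open the ozonide ring in two places. Two molecules result. One is the carbonyl oxide `[CH2:1]=[O+:5][O-:4]`: C1 keeps its two hydrogens, O5 carries the formal positive charge, and O4, still attached to O5, is now terminal with the formal negative charge. The other is the aldehyde `[O:3]=[CH:7]C1OCCO1`: C7 keeps its hydrogen and the dioxolane ring, its stereocentre is gone, and O3 is a carbonyl oxygen. The dioxolane ring is untouched.

Counted from the reactant at its lowest located minimum; in this class one molecule passes through the saddle point; all at B3LYP-D3(BJ)/def2-SVP in the gas phase, the geometries and harmonic frequencies too. Vibrations keep half a quantum each even at absolute zero: the zero-point energy; its change on the way to the saddle point goes into the barrier. This reaction's barrier: 17.9 kcal/mol in electronic energy, 15.5 kcal/mol with zero-point energy; the correction is -2.4 kcal/mol. In the 32 reactions counted for this class the median correction is -2.0 kcal/mol, four in five from -2.3 kcal/mol to -1.8 kcal/mol. For a further reaction of the class: its electronic barrier less 2.0 kcal/mol, margin 0.3 kcal/mol: enough in at least four of five counted reactions. Here: 17.9 kcal/mol less 2.0 kcal/mol leaves 15.9 kcal/mol, against 15.5 kcal/mol computed: 0.4 kcal/mol apart, outside the margin.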